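Study notes on one step, `C=[C:6]=[CH2:9].NC(=O)[CH:1]=[CH2:5]>>NC(=O)[C:1]#[CH:5].C=[CH:6][CH3:9]`.

On first sight of the structures the forecaster pictured a pericyclic group transfer with two vinylic hydrogens of the amide moving in one motion onto one allene double bond.

Reading the drawing before going on: C1 carries the amide group and H1, and C5 is the end carbon of that alkene and carries H5. C6 is the central carbon of the allene, and C9 is one of its two end carbons. H1 goes from C1 to C6, and H5 goes from C5 to C9. So C6-H1 and C9-H5 form, while H1-C1 and H5-C5 break. C1-C5 rises to a triple bond and C9-C6 drops to a single bond. The other allene double bond stays as drawn, which leaves C9 as a methyl carbon on the new alkene. The reacting atoms form a ring of six atoms.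

The forecaster expected the barrier to come from the cost of breaking two strong vinylic carbon-hydrogen bonds in one motion. The partner bonds would be only partly formed at that stage. The forecaster reasoned that the amide skeleton would also have to bend toward linearity as the triple bond developed. It judged that the amide group would do little to lower this cost.

For the look of the transition state, the forecaster argued that the two halves of the step should roughly cancel. Making a triple bond from the amide's double bond should be strongly uphill, and saturating a cumulated double bond should be strongly downhill. The forecaster thought the bonds made and broken would be of similar strength. It concluded that a step so close to thermoneutral should have a central transition state.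

For the lengths, the forecaster expected all four bonds to be clearly stretched at that point. The central carbon C6 should accept its hydrogen somewhat more willingly. The transfer to the end carbon C9 would therefore trail a little, and the forecaster pictured C9-H5 a little longer than H1-C1.

Over to the calculation. Partner A is `[CH2:5]=[CH:1]C(N)=O`, which bears C1, H5, C5 and H1, and partner B is `C=[C:6]=[CH2:9]`, which bears C6 and C9. In the calculation the path runs in one stage, with a single imaginary frequency of 1554i cm-1.

Geometry next, beginning with the hydrogen arriving at the end carbon. H5 on C9 settles to a C9-H5 distance of 1.10 Å at the product end of the path and stands at a C9-H5 distance of 1.39 Å at the transition state on the way there. The forecast of 1.45 Å for C9-H5 was 0.06 Å too long, which counts as a hit.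

Now the departing H1. It begins with an H1-C1 distance of 1.09 Å at the reactant end of the path and stretches to an H1-C1 distance of 1.40 Å at the transition state. The forecast of 1.38 Å for H1-C1 was 0.02 Å too short, which counts as a hit.

The other two distances belong in these notes as well. H5 on C5 begins with an H5-C5 distance of 1.09 Å at the reactant end of the path and stretches to an H5-C5 distance of 1.35 Å at the transition state. H1 on C6 settles to a C6-H1 distance of 1.10 Å at the product end of the path and stands at a C6-H1 distance of 1.30 Å at the transition state on the way there.

Then the motion across the top of the barrier. C9-H5 makes up 33% of the stretching of the four forming and breaking bonds in the imaginary mode, and H5-C5 makes up 31% of the stretching of the four forming and breaking bonds in the imaginary mode. For the other transfer, C6-H1 makes up 18% of the stretching of the four forming and breaking bonds in the imaginary mode, and H1-C1 makes up 19% of the stretching of the four forming and breaking bonds in the imaginary mode.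

Before the bond orders, one convention: by bond order is meant the Wiberg bond order in the IAO basis, by charge the IAO charge, at B3LYP-D3(BJ)/def2-SVP. The forming pair shows C9-H5 with a bond order of 0.46 at the transition state and C6-H1 with a bond order of 0.52. The breaking pair shows H5-C5 with a bond order of 0.48 and H1-C1 with a bond order of 0.41. In the carbon skeleton the optimised structure has C1-C5 with a bond order of 2.26 and C9-C6 with a bond order of 1.32.

How far has each transfer come? C9-H5 has made 49% of its change in bond order, and H5-C5 has made 50% of its change in bond order. For the second hydrogen, C6-H1 has made 55% of its change in bond order, and H1-C1 has made 57% of its change in bond order. Along the path H1-C1 and H5-C5 change together, and along the path C6-H1 and C9-H5 change together. On average the four forming and breaking bonds stand at 53% of their change in bond order at the transition state. The blind forecast that the transition state would be central holds: this is a central transition state.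

Now the energies. Energies are given in electronic energy at M06-2X/def2-TZVP//B3LYP-D3(BJ)/def2-SVP in the gas phase, unless something else is named, and a barrier is counted from the separated molecules.

Reshaping the amide partner costs the most attention here: it takes 60.9 kcal/mol of electronic energy to distort partner A into its transition-state shape at B3LYP-D3(BJ)/def2-SVP in the gas phase. The allene partner needs 23.6 kcal/mol of electronic energy to distort partner B into its transition-state shape at B3LYP-D3(BJ)/def2-SVP in the gas phase. Once both are distorted, they meet with an electronic interaction energy of -32.4 kcal/mol between the two distorted partners at the transition state at B3LYP-D3(BJ)/def2-SVP in the gas phase.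

For the frontier orbitals, partner A has the HOMO of partner A at -6.9 eV at B3LYP-D3(BJ)/def2-SVP and the LUMO of partner A at -1.0 eV at B3LYP-D3(BJ)/def2-SVP. Partner B has the HOMO of partner B at -7.4 eV at B3LYP-D3(BJ)/def2-SVP and the LUMO of partner B at 0.2 eV at B3LYP-D3(BJ)/def2-SVP. Across the pair, the gap from the HOMO of partner A to the LUMO of partner B at B3LYP-D3(BJ)/def2-SVP, 7.2 eV, is larger than the gap from the HOMO of partner B to the LUMO of partner A at B3LYP-D3(BJ)/def2-SVP, 6.3 eV. On charge, partner A has given up 0.13 e of charge at the transition state, and partner B has taken up 0.13 e of charge at the transition state.

For the whole step the calculation has a reaction energy of 6.6 kcal/mol in electronic energy between the separate, relaxed molecules of the two sides at M06-2X/def2-TZVP//B3LYP-D3(BJ)/def2-SVP in the gas phase. At this level the step is more uphill than the nearly thermoneutral one the forecaster expected.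

Last comes the climb itself. One figure for it is a barrier of 52.0 kcal/mol in electronic energy above the separated molecules at B3LYP-D3(BJ)/def2-SVP in the gas phase. The second figure is a barrier of 60.5 kcal/mol in electronic energy above the separated molecules at M06-2X/def2-TZVP//B3LYP-D3(BJ)/def2-SVP in the gas phase. The blind forecast of 57.0 kcal/mol for the barrier in electronic energy above the separated molecules at M06-2X/def2-TZVP//B3LYP-D3(BJ)/def2-SVP in the gas phase was 3.5 kcal/mol too low.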